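Start with the groups on and next to the reacting atoms, as drawn in `C[C:5]1=[CH:7][CH:3]=[CH:8]C1.O=C[CH:4]=[CH2:9]>>C[C@@:5]12C[C@@H:8]([CH:3]=[CH:7]1)[CH2:9][C@H:4]2C=O`. As drawn, from left to right, this step is a Diels-Alder reaction. The ring molecule is `C[C:5]1=[CH:7][CH:3]=[CH:8]C1`, a carbocycle of five atoms with two double bonds, one between C5 and C7 and the other between C3 and C8. C5 carries a methyl group and is also bonded to the unlabelled ring methylene. C8 carries one hydrogen and is bonded to that same methylene. C7 and C3 carry one hydrogen each, and the single bond C7-C3 links the two double bonds. The other molecule is `O=C[CH:4]=[CH2:9]`, an aldehyde with its double bond between C4 and C9. C4 carries the formyl group and one hydrogen, and C9 is a methylene end. Now the changes. Two bonds form: C5-C4, joining the methyl-bearing ring carbon to the formyl-bearing carbon, and C8-C9, joining the other end of the ring unit to the methylene end. C7-C3 rises to a double bond. C5-C7, C3-C8 and C4-C9 each drop to a single bond. At the saddle point the reacting atoms form a ring of six atoms, and this transition state is endo, with the formyl group s-cis to the reacting C4-C9 double bond. The product is `C[C@@:5]12[CH:7]=[CH:3][C@@H:8]([CH2:9][C@H:4]1C=O)C2`, a bicyclic aldehyde in which the old ring methylene now bridges C5 and C8. C5 has four carbon neighbours, its methyl group among them, and the drawing gives C5, C8 and C4 as stereocentres.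

Barriers from the separated molecules, in electronic energy, in the gas phase, on geometries optimised at B3LYP-D3(BJ)/def2-SVP. The barrier of this step: 5.2 kcal/mol at B3LYP-D3(BJ)/def2-SVP; 11.5 kcal/mol at ωB97M-V/def2-TZVP; the move, +6.3 kcal/mol. Among the 3,831 steps of its class computed alike the median move is +6.7 kcal/mol; between +4.2 kcal/mol and +8.0 kcal/mol lie eight of ten: this step lies inside that span. The barrier at B3LYP-D3(BJ)/def2-SVP with the class's median added came within 2.5 kcal/mol of the barrier at ωB97M-V/def2-TZVP in eight of ten or more of these steps: allow for as much on a next step of the class. Held against this step: the sum, 11.9 kcal/mol, lies 0.4 kcal/mol from the barrier at ωB97M-V/def2-TZVP, 11.5 kcal/mol: inside the allowance.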